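How high a barrier stands in front of this step, and where does the step end? As drawn, the reaction is `C(C(=O)Nc1c[c:7]c(OC[CH:4]=[CH2:5])c(NC(=O)c2ccc(cc2)O)c1)CC1CCCCC1>>C1Oc2c(cc(NC(=O)CCC3CCCCC3)c[c:7]2[CH2:5][CH:4]1)NC(c1ccc(cc1)O)=O`. What happens here is an attack of an aryl radical on an allyl group that makes a six-membered ring.

Begin with the radical centre. C7 is a carbon of the central benzene ring, and it carries no hydrogen. One of its ring neighbours bears the ether oxygen. From that oxygen a methylene leads to C4, and C4 is joined to the terminal carbon C5 by a double bond. The other neighbour of C7 is a ring carbon with a hydrogen on it. The two amide groups stand on the benzene ring, each meta to C7: one carries the cyclohexylpropanoyl chain, the other the hydroxybenzoyl group.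

One bond forms, C5-C7, and no bond breaks. C5-C4 becomes single, and the product has its radical centre on C4. In the product, a new ring containing the oxygen is fused to the benzene ring.

How far apart are C5 and C7 in the transition state, and how much has the double bond stretched there? The computation shows C5-C7 measuring 2.31 Å in the transition structure, set against C5-C7 at 1.51 Å at the end of the path. The double bond comes as C5-C4 at 1.32 Å at the reactant end, C5-C4 at 1.34 Å at the saddle and C5-C4 at 1.48 Å in the path's last minimum.

Now the energies. Here, counting starts at the reactant-side minimum, in gas-phase free energy (298 K, 1 atm, low modes treated after Grimme). The neural network potential OrbMol v2 provided the structures and energies. The step has an 8.2 kcal/mol barrier. And where does it end? The computation yields a -37.2 kcal/mol reaction energy, from the first minimum to the last. The path was traced from a single starting conformer. The potential was fitted to ωB97M-V/def2-TZVPD.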